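The bonds to make are on this drawing, `C[N:4]=[N+:7]=[N-:9].O=S(=O)(c1ccc(Cl)cc1)[C:6]#[N:3]>>C[n:4]1[n:7][n:9][n:3][c:6]1S(=O)(=O)c1ccc(Cl)cc1`: N4-C6 forms and N9-N3 forms. What has to break? No bond has to break outright, but C6-N3 and N7-N9 come out of the step with reduced bond order. Walk round the new ring in the product and you pass N4, N7, N9, N3 and C6. The product carries a five-membered ring, with the methyl group on N4 and the sulfonyl group on C6.

As drawn, from left to right, this step is a 1,3-dipolar cycloaddition of an organic azide to a cyano group.

Now a question for you: how high is the barrier of this step? And what exactly do you mean by "the barrier", when one saddle point can be quoted as several numbers? Let us fix our home base. The level is ωB97M-V/def2-TZVP//B3LYP-D3(BJ)/def2-SVP in the gas phase, the energies are given in electronic energy and a barrier is counted from the separated molecules, unless something else is named. On that footing the step has a barrier of 15.3 kcal/mol at ωB97M-V/def2-TZVP//B3LYP-D3(BJ)/def2-SVP in the gas phase, in electronic energy, above the separated molecules.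

Now go from one kind of energy to the next. Take in the zero-point energy and you reach a barrier of 16.3 kcal/mol at ωB97M-V/def2-TZVP//B3LYP-D3(BJ)/def2-SVP in the gas phase, in electronic energy with zero-point energy, above the separated molecules. What is the enthalpy of activation? It is the heat taken up at constant pressure in going from the starting molecules to the transition state. For this step the calculation puts it at a barrier of 15.8 kcal/mol at ωB97M-V/def2-TZVP//B3LYP-D3(BJ)/def2-SVP in the gas phase, in enthalpy, above the separated molecules. Look at the same comparison with the smaller basis: at B3LYP-D3(BJ)/def2-SVP in the gas phase, enthalpy in place of electronic energy moves the barrier, counted from the separated molecules, by 0.5 kcal/mol: the two values count as about the same.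

Then comes free energy. At B3LYP-D3(BJ)/def2-SVP in the gas phase, free energy (harmonic, 1 atm) in place of electronic energy raises the barrier, counted from the separated molecules, by 13.4 kcal/mol. With the energies of our home base, the harmonic treatment brings a barrier of 28.7 kcal/mol at ωB97M-V/def2-TZVP//B3LYP-D3(BJ)/def2-SVP in the gas phase, in free energy (harmonic, 1 atm), above the separated molecules. Treat the low modes after Grimme and the step shows a barrier of 29.5 kcal/mol at ωB97M-V/def2-TZVP//B3LYP-D3(BJ)/def2-SVP in the gas phase, in free energy (low modes after Grimme, 1 atm), above the separated molecules. What about the standard state? Change it and the step has a barrier of 27.6 kcal/mol at ωB97M-V/def2-TZVP//B3LYP-D3(BJ)/def2-SVP in the gas phase, in free energy (low modes after Grimme, 1 M), above the separated molecules. Its harmonic counterpart is a barrier of 26.8 kcal/mol at ωB97M-V/def2-TZVP//B3LYP-D3(BJ)/def2-SVP in the gas phase, in free energy (harmonic, 1 M), above the separated molecules.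

From where do you count, though? Two molecules meet here, and you can start from them apart or from the pair once it has settled into a minimum. Start from that minimum and the step has a barrier of 20.0 kcal/mol at ωB97M-V/def2-TZVP//B3LYP-D3(BJ)/def2-SVP in the gas phase, in electronic energy, above the complex of the two partners. In free energy with Grimme's low modes, the same start brings a barrier of 21.6 kcal/mol at ωB97M-V/def2-TZVP//B3LYP-D3(BJ)/def2-SVP in the gas phase, in free energy (low modes after Grimme, 1 atm), above the complex of the two partners. How far apart do the two zeros lie? Counted from the complex of the two partners the barrier in electronic energy at B3LYP-D3(BJ)/def2-SVP in the gas phase is 8.2 kcal/mol higher than counted from the separated molecules. The depth of the complex is no sharp number here: in a double-zeta basis close partners borrow each other's basis functions, and that lowers both the complex and the transition state by a few kcal/mol against the separated molecules.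

Where does the step lead? The smaller basis gives a -34.4 kcal/mol reaction energy at B3LYP-D3(BJ)/def2-SVP in the gas phase, in electronic energy, between the minima at the two ends of the path. Our home base gives a -37.7 kcal/mol reaction energy at ωB97M-V/def2-TZVP//B3LYP-D3(BJ)/def2-SVP in the gas phase, in electronic energy, between the minima at the two ends of the path.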